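Note to self, for later. The forecaster saw the structures, the bonds that change, the level and the medium, and it saw no number from the calculation. The reaction as drawn: `[H]/N=[CH:3]\C.CC(C)(C)[C:8]#[N:2]>>[H]/N=[C:3](C)\[N:2]=[CH:8]\C(C)(C)C`. Partner A is `[H]/N=[CH:3]\C`, which bears C3 and H3, and partner B is `CC(C)(C)[C:8]#[N:2]`, which bears N2 and C8.

Read the drawing forward. H3 leaves C3 and ends up on C8, so C3-H3 breaks and C8-H3 forms. N2 bonds to C3, so N2-C3 forms in the same step. C8-N2 is triple in partner B and drawn double in the product. C3 keeps its methyl group and C8 keeps its tert-butyl group. The reacting atoms C3, H3, C8 and N2 form a ring of four atoms at the transition state.

The forecaster reasoned that a four-centre shift like this would suffer from poor orbital alignment. It expected the triple bond to have to bend and C3 to have to rehybridize, and it judged the arrangement to be intrinsically costly. The forecaster thought the methyl group on C3 would give only slight help. It argued that the tert-butyl group would blunt the electrophilicity of C8. The forecaster concluded that the barrier would be high and would be essentially that intrinsic four-centre penalty. At the transition state C3-H3 should be stretched past a normal length yet still unsevered. N2-C3 should still be long. Both bond changes should be roughly equally advanced, and that should make the transition state central.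

Energy comes first. What follows is electronic energy at M06-2X/def2-TZVP on geometries from B3LYP-D3(BJ)/def2-SVP in the gas phase wherever nothing else is named, with each barrier counted from the separated molecules. Start with the shape of the path: the path has a single stage. For the climb from the two partners to the saddle point, the calculation gives a barrier of 81.8 kcal/mol in electronic energy above the separated molecules at M06-2X/def2-TZVP//B3LYP-D3(BJ)/def2-SVP in the gas phase. The blind forecast of 48.0 kcal/mol for the barrier in electronic energy above the separated molecules at M06-2X/def2-TZVP//B3LYP-D3(BJ)/def2-SVP in the gas phase lies 33.8 kcal/mol under the calculated value.

Now the geometry, beginning with the hydrogen in transit. On the C8 side the calculation has C8-H3 at 1.11 Å at the product end of the path and C8-H3 at 1.38 Å at the transition state. On the C3 side the optimised structures hold C3-H3 at 1.11 Å at the reactant end of the path and C3-H3 at 1.46 Å at the transition state. The forecast of 1.35 Å for C3-H3 is 0.11 Å shorter than the calculated value. For the carbon-nitrogen bond that is forming, the path has N2-C3 at 1.41 Å at the product end of the path and N2-C3 at 2.04 Å at the transition state. The forecast of 1.75 Å for N2-C3 is 0.29 Å shorter than the calculated value.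

What moves at the saddle point? The structure carries a single imaginary frequency of 1320i cm-1. Of the stretching of the three forming and breaking bonds in the imaginary mode, C8-H3 makes up 50%, and of the stretching of the three forming and breaking bonds in the imaginary mode, C3-H3 makes up 48%. Of the stretching of the three forming and breaking bonds in the imaginary mode, N2-C3 makes up 1%.

Last question, the look of the transition state. The bond orders are of Wiberg's kind, in the IAO basis and the charges are IAO charges, at B3LYP-D3(BJ)/def2-SVP. The saddle point has a bond order of 0.44 for C8-H3 at the transition state, a bond order of 0.41 for N2-C3 and a bond order of 0.40 for C3-H3. The old triple bond of partner B carries a bond order of 2.26 for C8-N2. Measured between the two ends of the path, C8-H3 stands at 47% of its change in bond order, and N2-C3 stands at 39% of its change in bond order. For the breaking bond, C3-H3 stands at 57% of its change in bond order, and at the transition state, C3-H3 is further along than N2-C3. On average the three forming and breaking bonds stand at 48% of their change in bond order at the transition state. The same structure has a synchronicity of 0.90 at the transition state. The blind forecast that the transition state would be central holds: the transition state is central.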